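How far does the barrier of this ring closure move when the tert-butyl group on the alkyne is exchanged for a methoxymethyl group?

Let us begin with the drawing, because it already tells us where to look. The tert-butyl member is `[CH2:2]=[N+:6]=[N-:7].CC(C)(C)[C:1]#[CH:3]>>CC(C)(C)[C:1]1=[CH:3][N:7]=[N:6][CH2:2]1`. The group sits on C1, one end of the triple bond, and C3 at the other end carries only a hydrogen. The methoxymethyl member starts from the alkyne `[CH:3]#[C:1]COC`, with its group on the same carbon. The partner `[CH2:2]=[N+:6]=[N-:7]` is the same in both members. Two bonds form, C2-C1 and N7-C3, and a ring of five atoms closes. C2-N6 drops to a single bond, and C1-C3 drops from a triple to a double bond. The changed group therefore stands directly on an atom that takes a new bond, and its neighbour C3 carries no group at all.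

Here is what one would expect from the structures alone. The forecaster reasoned that the three methyl groups would press on the incoming C2 right at C1. The forecaster expected the tert-butyl group to resist bending away from the line of the alkyne more than a methylene-oxygen chain that could rotate out of the way. It reasoned that the oxygen would pull weakly on the triple bond and that this small effect would point the same way. The forecaster concluded that the methoxymethyl member should have the lower barrier and that the methyl groups at C1 would be the main source of the gap.

Unless something else is named, an energy here is an electronic energy at ωB97M-V/def2-TZVP on geometries from B3LYP-D3(BJ)/def2-SVP in the gas phase and a barrier is counted from the separated molecules. On the two barriers, the blind forecast that the methoxymethyl member would have the lower barrier holds: the barrier in electronic energy above the separated molecules at ωB97M-V/def2-TZVP//B3LYP-D3(BJ)/def2-SVP in the gas phase for the methoxymethyl member, 16.0 kcal/mol, is lower than that for the tert-butyl member, 18.7 kcal/mol. From one member to the other, the barrier in electronic energy above the separated molecules at ωB97M-V/def2-TZVP//B3LYP-D3(BJ)/def2-SVP in the gas phase of the tert-butyl member lies 2.7 kcal/mol above that of the methoxymethyl member. The blind forecast of 2.0 kcal/mol for the gap by which the methoxymethyl member would lie below the other, both barriers taken in electronic energy above the separated molecules at ωB97M-V/def2-TZVP//B3LYP-D3(BJ)/def2-SVP in the gas phase, came out 0.7 kcal/mol too small, which counts as a hit.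

Now let us look inside the two transition states. The bond to ask about next is C2-C1, at the carbon bearing the group, and then N7-C3. The bond orders are of Wiberg's kind, in the IAO basis and the charges are IAO charges, at B3LYP-D3(BJ)/def2-SVP. The transition state is early in both members. Across the reacting atoms, the two members are about the same in the share of its change in bond order that C2-C1 has made, the share of its change in bond order that N7-C3 has made, the charge on C2, the charge on N7, the charge on C1 and the charge on C3, all at the transition state.

The step ends at the product `CC(C)(C)C1=CN=NC1` for the tert-butyl member and `COCC1=CN=NC1` for the methoxymethyl member. With the ring closed, the reaction energy in electronic energy between the separate, relaxed molecules of the two sides at ωB97M-V/def2-TZVP//B3LYP-D3(BJ)/def2-SVP in the gas phase for the tert-butyl member, -56.1 kcal/mol, is higher than that for the methoxymethyl member, -57.3 kcal/mol. Last, with energies from the method that made the geometries, the barrier in electronic energy above the separated molecules at B3LYP-D3(BJ)/def2-SVP in the gas phase for the methoxymethyl member, 12.7 kcal/mol, is lower than that for the tert-butyl member, 15.5 kcal/mol.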